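`[CoH:4]<-1(<-[CH2:6]=[CH:2]1c1c(=O)n(ccc1OCc1ccccc1)Cc1ccccc1)(<-[C-:1]#[O+])(<-[C-]#[O+])<-[P:3](C)(C)C`

The hydride H4 and the side-on alkene C2-C6 sit next to cobalt Co4, and C2 carries a pyridone ring with benzyl and benzyloxy groups: `[CoH:4]<-1(<-[CH2:6]=[CH:2]1c1c(=O)n(ccc1OCc1ccccc1)Cc1ccccc1)(<-[C-:1]#[O+])(<-[C-]#[O+])<-[P:3](C)(C)C>>[Co:4]([C@@H:2]([CH3:6])c1c(=O)n(ccc1OCc1ccccc1)Cc1ccccc1)(<-[C-:1]#[O+])(<-[C-]#[O+])<-[P:3](C)(C)C`

The ring carbon bonded to C2 has the ring carbonyl on one neighbour and the benzyloxy group on the other, and the benzyl group sits on the ring nitrogen. In the starting complex Co4 bears trimethylphosphine and two carbon monoxide ligands. The step is an insertion of an alkene into a cobalt-hydrogen bond that gives the branched alkyl. In the end form C6 is a methyl group, and C2 is a stereocentre that carries cobalt, that methyl group, a hydrogen and the ring, while the phosphine and both carbonyl ligands stay on cobalt. C6-H4 forms while Co4-H4 and Co4-C6 turn into an agostic contact. At the start the alkene is already lined up with the bond from Co4 to H4, and on Co4, P3 starts opposite H4, and at the end it still stands opposite H4. OrbMol v2 (a neural network potential) yielded both energies and geometries; OrbMol v2 imitates ωB97M-V/def2-TZVPD, and a small network trained at that level on similar steps corrected geometries and energies alike. All three points were calculated with paired spins, as a singlet.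

The forecaster was given the drawing, the kind of step, the method and a note on the starting form, and no number. The forecaster judged that the strongly donating phosphine weakened the Co4-H4 bond and made H4 hydridic and ready to migrate. It reasoned that H4 moved to the terminal carbon C6 while C2, bearing the ring, stayed on the metal, and that little reorganisation was needed before transfer. It also reasoned that the carbonyl ligands, as good acceptors, kept the metal electrophilic enough to favour migration. Against this, it weighed the crowding that the ring and its benzyl and benzyloxy groups brought to the developing secondary alkyl, along with the conjugation lost between alkene and ring, and it expected a clearly larger barrier than the very small one of an unhindered alkene. It expected the vacant site of the unsaturated product to be partly filled by a beta agostic contact from the new methyl group or by the ring carbonyl oxygen. It judged that a strong carbon-hydrogen bond gained, set against the side-on bond and the hydride bond lost, left the step roughly thermoneutral, perhaps slightly downhill. For the saddle point it expected a strongly agostic arrangement, with Co4-H4 stretched only slightly and C6-H4 still long, though well inside a nonbonded contact.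

What did the transfer of H4 cost in energy? The measure is gas-phase electronic energy, from the starting form. The calculation gave a barrier that comes to 1.2 kcal/mol and 3.3 kcal/mol for the reverse step. The barrier belongs to one starting conformer. The guess for the barrier, 9.0 kcal/mol, was 7.8 kcal/mol too high. The end lies 2.1 kcal/mol below the start, and on the end minus the start the forecaster said -2.0 kcal/mol, which is 0.1 kcal/mol too high.

Where did the saddle point sit along the path of H4? C6-H4 runs from 1.63 Å at the top to 1.22 Å at the finish, and the forecast of 1.68 Å for C6-H4 in the transition structure ended up 0.05 Å too long. At the top Co4-H4 comes to 1.49 Å; it is 1.47 Å at the outset and 1.63 Å at the finish, and the guess of 1.51 Å for Co4-H4 at the transition state proved 0.02 Å too long. Co4-C6 passes from 2.15 Å at the outset to 2.11 Å at the top and to 2.13 Å at the finish. At the end H4 and C6 are held by Co4 in an agostic contact, which the drawing leaves out.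

How did the rest of the metal's surroundings respond? C2-C6 moves from 1.38 Å through 1.41 Å at the top to 1.47 Å, and Co4-C2 runs from 2.10 Å at the top to 1.99 Å at the finish. Co4-P3 runs from 2.19 Å at the outset to 2.18 Å at the top and to 2.14 Å at the finish, and Co4-C1 is 1.76 Å at the outset, 1.78 Å at the top and 1.81 Å at the finish.

What remains open? Forms with the ligands rearranged were not computed, and no other reactive group of the molecule was tried. One barrier of the step, forward or back, is near the method's error, and zero-point energy is not part of the electronic energies, while a hydrogen moves in this step. Which carbon ends on cobalt was set by the drawing and not found by the calculation.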